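`Br[c:2]1o[cH:1][cH:5][cH:6]1.O=C/[CH:4]=[CH:3]/C(F)(F)F`

Notes to self on what "the barrier" means for this cycloaddition. Two bonds have to be made: C2-C3 forms and C1-C4 forms. No bond on the list breaks. The whole step is `Br[c:2]1o[cH:1][cH:5][cH:6]1.O=C/[CH:4]=[CH:3]/C(F)(F)F>>O=C[C@@H:4]1[C@H:1]2O[C@:2](Br)([CH:6]=[CH:5]2)[C@H:3]1C(F)(F)F`.

Reading the drawing: the furan `Br[c:2]1o[cH:1][cH:5][cH:6]1` carries bromine on C2, and C1 is the unsubstituted carbon on the other side of the ring oxygen. In the enal `O=C/[CH:4]=[CH:3]/C(F)(F)F`, C3 bears the trifluoromethyl group and C4 bears the aldehyde group. Within the furan, C2-C6 drops to a single bond, C5-C1 drops to a single bond, and C6-C5 rises to a double bond. In the enal, C3-C4 drops to a single bond. The reacting atoms form a ring of six atoms at the transition state, which is endo, with the enal s-cis. The product `O=C[C@@H:4]1[C@@H:1]2[CH:5]=[CH:6][C@@:2](Br)(O2)[C@H:3]1C(F)(F)F` keeps the oxygen as a bridge joining C1 and C2.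

Questions to keep open while reading on. How high is the saddle point? Which kind of energy is meant? From where is the climb counted?

Convention, said once: energies are given in electronic energy at ωB97M-V/def2-TZVP//B3LYP-D3(BJ)/def2-SVP in the gas phase, unless something else is named, and a barrier is counted from the separated molecules. With that fixed, the calculation finds a barrier of 18.6 kcal/mol in electronic energy above the separated molecules at ωB97M-V/def2-TZVP//B3LYP-D3(BJ)/def2-SVP in the gas phase.

Now walk through the kinds of energy, same saddle point, same zero. With the vibrational ground level included, going from electronic energy to electronic energy with zero-point energy at B3LYP-D3(BJ)/def2-SVP in the gas phase moves the barrier, counted from the separated molecules, by 1.0 kcal/mol, which counts as about the same. The next kind yields a barrier of 18.9 kcal/mol in enthalpy above the separated molecules at ωB97M-V/def2-TZVP//B3LYP-D3(BJ)/def2-SVP in the gas phase. The enthalpy of activation is the difference in enthalpy between the transition state and the chosen starting point, meaning electronic energy plus zero-point and thermal terms. Then comes the free energy, where the computed value is a barrier of 33.7 kcal/mol in free energy (harmonic, 1 atm) above the separated molecules at ωB97M-V/def2-TZVP//B3LYP-D3(BJ)/def2-SVP in the gas phase. What does the treatment of the low modes do? It leads to a barrier of 34.2 kcal/mol in free energy (low modes after Grimme, 1 atm) above the separated molecules at ωB97M-V/def2-TZVP//B3LYP-D3(BJ)/def2-SVP in the gas phase. What does the standard state do? With the harmonic treatment kept, one gets a barrier of 31.8 kcal/mol in free energy (harmonic, 1 M) above the separated molecules at ωB97M-V/def2-TZVP//B3LYP-D3(BJ)/def2-SVP in the gas phase. Changing both settings gives a barrier of 32.3 kcal/mol in free energy (low modes after Grimme, 1 M) above the separated molecules at ωB97M-V/def2-TZVP//B3LYP-D3(BJ)/def2-SVP in the gas phase.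

Second axis: the starting point of the count. Which other zero is there for two partners that meet on the way to the saddle point? The same transition state then has a barrier of 24.0 kcal/mol in electronic energy above the complex of the two partners at ωB97M-V/def2-TZVP//B3LYP-D3(BJ)/def2-SVP in the gas phase. In free energy the optimised structures yield a barrier of 27.9 kcal/mol in free energy (harmonic, 1 atm) above the complex of the two partners at ωB97M-V/def2-TZVP//B3LYP-D3(BJ)/def2-SVP in the gas phase. How far apart do the two zeros lie at the level of the geometries? There, counted from the complex of the two partners the barrier in electronic energy at B3LYP-D3(BJ)/def2-SVP in the gas phase is 8.1 kcal/mol higher than counted from the separated molecules. One caution: in a basis of this size each partner borrows the other's basis functions once the two are close, which lowers the complex and the transition state by a few kcal/mol against the separated molecules (basis-set superposition).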